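The forecaster thought first of a six-centre group transfer of the ene type. The reactants are `[CH2:1]=[CH2:7]` and `C[NH:2][CH:6](N)[NH2:4]`, and the products are `[H]/[N:4]=[CH:6]\N` and `C[NH:2][CH2:7][CH3:1]`. As drawn, H4-C1 and N2-C7 form, while N4-H4 and C6-N2 break. C6-N4 rises to a double bond, and C7-C1 drops to a single bond. The six reacting atoms make up a ring at the saddle point.

The forecaster reasoned that plain ethylene, with no withdrawing group, would be a poor acceptor for both the nitrogen and the hydrogen. It reasoned that the amino groups remaining on C6 should ease the loss of the amine, and that this help would do little for the hydrogen transfer to a plain alkene carbon. The forecaster expected the barrier to follow from that balance, with the bonding to ethylene expected to be the hardest part. The forecaster argued that a weak partner would force considerable bonding to ethylene to develop before the cleavage at C6 could pay off. From that reasoning the new nitrogen-carbon contact was expected to be a stretched partial bond, and the N-H bond was expected to be moderately elongated. Overall the forecaster pictured a central transition state.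

Bond orders (Wiberg, IAO basis) and IAO charges are ours, at B3LYP-D3(BJ)/def2-SVP on the geometries of the RGD1 data set. The saddle point and the energies are that set's own: electronic energies at B3LYP-D3/TZVP in the gas phase, each side as the set optimised it, each molecule on its own. The set assigned the saddle point to this reaction with a trained classifier, and it reports no path followed from it at a DFT level.

The geometry of the ring comes before the energies. On the side where nitrogen meets ethylene, the optimised saddle point has N2-C7 at 1.58 Å at the transition state. For this contact, the forecast of 2.05 Å for N2-C7 came out 0.47 Å too long. The bond to the hydrogen that changes hands is the next one to look at, and the computed structure shows N4-H4 at 1.12 Å. The forecast of 1.35 Å for N4-H4 came out 0.23 Å too long. The other two changing bonds of the ring complete the geometry, with H4-C1 at 1.74 Å and C6-N2 at 1.82 Å.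

Bond orders tell how much of each change is in place at that geometry. On the two forming bonds: N2-C7 has made 81% of its change in bond order, and H4-C1 has made 28% of its change in bond order. The two breaking bonds read as follows: N4-H4 has made 31% of its change in bond order, and C6-N2 has made 42% of its change in bond order. For the ring as a whole, on average the four forming and breaking bonds stand at 46% of their change in bond order. Where that puts the saddle point between the two sides: the blind forecast that the transition state would be central holds: the saddle point is central.

Now the energies. The products stand at a -12.9 kcal/mol reaction energy. The way back has a reverse barrier of 58.7 kcal/mol above the separate products. In the forward direction the calculation gives a barrier of 45.7 kcal/mol above the separate reactants. On that height, the blind forecast of 38.0 kcal/mol for the barrier came out 7.7 kcal/mol too low.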